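Bonds to make and break, read off `COC(=O)[C:2](C(C)=O)=[N+:5]=[N-:7].FC(F)(F)[C:6]#[CH:9]>>COC(=O)[C@@:2]1(C(C)=O)[N:5]=[N:7][C:6](C(F)(F)F)=[CH:9]1`: C2-C9 and N7-C6 are the two that form, and no bond breaks outright. The step drawn here, read from left to right, is a 1,3-dipolar cycloaddition of a diazo compound to an alkyne.

Left-hand molecule, for my own later reading: this is the diazo compound. C2 carries a methyl ester group and an acetyl group, has no hydrogen, and is double-bonded to N5. N5 stands between C2 and N7 and has a formal plus charge, and N7 is the end nitrogen, with a formal minus charge. The partner is a small alkyne. C6 and C9 are joined by a triple bond, C6 carries the trifluoromethyl group, and C9 carries one hydrogen and nothing else.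

Now the pairing as drawn. The chain C2, N5, N7 has two ends, and each end takes one alkyne carbon: C2 bonds to C9, the carbon with the hydrogen, and N7 bonds to C6, the carbon with the trifluoromethyl group. C2-N5 drops to a single bond. C9-C6 goes from triple to double as drawn. N5-N7 is drawn as a double bond on both sides of the arrow.

New in the product is a five-membered ring made of C2, N5, N7, C6 and C9, with no formal charges left on the nitrogens. C2 now bears four different groups, the ester, the acetyl, N5 and C9, and is drawn as a stereocentre of one configuration.

On geometries from B3LYP-D3(BJ)/def2-SVP throughout: electronic energies in the gas phase, with barriers from the separated molecules. From B3LYP-D3(BJ)/def2-SVP to B3LYP-D3(BJ)/def2-TZVP this step's barrier goes from 17.5 kcal/mol to 21.0 kcal/mol: by +3.5 kcal/mol. Its class, 226 steps computed alike, has a median of +2.8 kcal/mol for that change, with eight of ten from +1.8 kcal/mol to +4.6 kcal/mol: this step lies inside that span. A next step of this class computed alike: its barrier at B3LYP-D3(BJ)/def2-SVP plus the class's median, give or take 1.8 kcal/mol, is what to expect at B3LYP-D3(BJ)/def2-TZVP: it held in eight of ten or more of these steps. On this step itself 17.5 kcal/mol with the median added gives 20.3 kcal/mol, 0.7 kcal/mol from the 21.0 kcal/mol at B3LYP-D3(BJ)/def2-TZVP: within that allowance.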